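`F/[CH:7]=[C:5](Cl)/[CH:3]=[CH:4]\[CH:10]=[CH:9]/[CH3:11]`

C7 carries a fluorine atom and is joined by a double bond to C5, which carries a chlorine atom. C11, at the other end of the chain, is a methyl carbon bonded to C9, and C3, C4 and C10 link C5 to C9, each with one hydrogen of its own. The step is drawn as `F/[CH:7]=[C:5](Cl)/[CH:3]=[CH:4]\[CH:10]=[CH:9]/[CH3:11]>>F[CH2:7]/[C:5](Cl)=[CH:3]\[CH:4]=[CH:10]/[CH:9]=[CH2:11]`. H11 moves from one end of the chain to the other: the H11-C7 bond forms and the H11-C11 bond breaks. Along the chain, C5-C7, C3-C4 and C9-C10 each drop to a single bond, while C3-C5, C4-C10 and C9-C11 each rise to a double bond. The step drawn here, read from left to right, is a [1,7]-sigmatropic hydrogen shift.

The forecaster pictured a helical arrangement in which the two chain ends would curl toward each other. It reasoned that the cis chain would already bring C11 and C7 close. The barrier was expected to be typical of hydrogen migrations along such chains. Trading a fluorine on a double-bond carbon for one on a saturated carbon should be roughly neutral. The loss of alkene substitution should leave the product slightly uphill. The forecaster concluded that the reaction would be close to thermoneutral, and that the transition state should sit near the middle of the path. The forecaster argued that the two bonds to H11 would change in concert. One smooth stage was expected, with no intermediate along the way.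

From here on, unless something else is named, an energy here is an electronic energy at B3LYP-D3(BJ)/def2-SVP in the gas phase, and a barrier is counted from the minimum at the reactant end of the path. For the bonds that follow, charges are IAO charges and bond orders are Wiberg bond orders in the IAO basis. Looking at H11-C7 and H11-C11, 6% into the stretch of the path in which the bonds change, the electronic energy at B3LYP-D3(BJ)/def2-SVP in the gas phase stands at 6.6 kcal/mol above the minimum at the reactant end of the path; H11-C7 is 1.89 Å long (bond order 0.06), H11-C11 is 1.11 Å long (0.88).

Where does the transition state lie? The transition state lies at 39% of the stretch of the path in which the bonds change. The blind forecast that the transition state would be central holds: judged by how far the bond changes have come at the transition state, 51% on average (under 40% early, over 60% late), the transition state is central; the per cent of the stretch says where it lies on the way, which is another measure.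

Do H11-C7 and H11-C11 change together or one after the other? H11-C7 is half changed at 39% of the stretch of the path in which the bonds change, and H11-C11 is half changed at 38% of that stretch. At the transition state, H11-C11 and H11-C7 are about equally far along. The blind forecast that the two bonds would change together along the path is left without a verdict here. As for the shape of the path, the forecast that the path would run in one stage holds: along the path the bonds change in one stage.

How high is the barrier? The climb to the transition state comes out as a 27.3 kcal/mol barrier in electronic energy above the minimum at the reactant end of the path at ωB97M-V/def2-TZVP//B3LYP-D3(BJ)/def2-SVP in the gas phase. The path itself carries a 19.3 kcal/mol barrier in electronic energy above the minimum at the reactant end of the path at B3LYP-D3(BJ)/def2-SVP in the gas phase. The blind forecast of 22.0 kcal/mol for the barrier in electronic energy above the minimum at the reactant end of the path at B3LYP-D3(BJ)/def2-SVP in the gas phase lies 2.7 kcal/mol over the calculated value.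

Back at H11-C7 and H11-C11, 49% into the stretch of the path in which the bonds change, the electronic energy at B3LYP-D3(BJ)/def2-SVP in the gas phase stands at 15.8 kcal/mol above the minimum at the reactant end of the path; H11-C7 is 1.17 Å long (bond order 0.70), H11-C11 is 1.58 Å long (0.21). The point at 49% of that stretch is not the path's end: its energy stands 12.4 kcal/mol above the minimum at the product end of the path. Overall the step has a 3.4 kcal/mol reaction energy in electronic energy between the minima at the two ends of the path at B3LYP-D3(BJ)/def2-SVP in the gas phase.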